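`N#CC[C@H:7]1[CH2:9][O:3][C:6]1=O>>N#CC[CH:7]=[CH2:9].O=[C:6]=[O:3]`

`O=[C:6]1[O:3][CH2:9][C@H:7]1OC(F)(F)F>>O=[C:6]=[O:3].FC(F)(F)O[CH:7]=[CH2:9]`

Read from left to right, both reactions drawn here are of one class: each is a loss of carbon dioxide from a beta-lactone ([2+2] cycloreversion to an alkene).

The one change in constitution between the two structures is the group on C7: cyanomethyl in the cyanomethyl member, trifluoromethoxy in the trifluoromethoxy member. Nothing else in the drawings differs, apart from the handedness at C7, which does not affect the barriers. Each reactant is a four-membered ring with an ester group built into it. Going round the ring: C6 is the carbonyl carbon and is bonded to the ring oxygen O3; O3 is bonded to the methylene carbon C9; C9 is bonded to C7; C7 is bonded back to C6. In both members, C7-C6 breaks and C9-O3 breaks. No bond forms between atoms that were apart. The two ring bonds that remain change instead: C7-C9 rises to a double bond, and O3-C6 rises to a double bond. The varied group sits directly on C7, an atom that loses a bond. In the cyanomethyl member, the atom attached to C7 is a methylene carbon carrying the cyano group; in the trifluoromethoxy member, it is an oxygen carrying a carbon with three fluorines. C6, O3 and the carbonyl oxygen leave as carbon dioxide. The other product is an alkene with C9 as its methylene end and the group still on C7.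

Both members' barriers are counted from the reactant at its lowest located minimum; the level B3LYP-D3(BJ)/def2-SVP and the gas phase apply to every barrier here; no structure is optimised anew for the other kind of energy: geometries and harmonic frequencies are those of B3LYP-D3(BJ)/def2-SVP; a gap is called only where it is larger than 1.0 kcal/mol; a zero-point-corrected energy holds the electronic energy and the zero-point energy of the harmonic vibrations.

For the cyanomethyl member the barrier in electronic energy is 40.3 kcal/mol, for the trifluoromethoxy member it is 43.1 kcal/mol; between the two lies a gap of 2.8 kcal/mol, the cyanomethyl member being the lower.

In the zero-point-corrected energy, the cyanomethyl member has a barrier of 37.4 kcal/mol and the trifluoromethoxy member one of 40.2 kcal/mol; the cyanomethyl member's is the lower by 2.8 kcal/mol.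

Going from electronic energy to the zero-point-corrected energy, the barrier of the cyanomethyl member moves by -2.9 kcal/mol, that of the trifluoromethoxy member by -2.9 kcal/mol: taken as the trifluoromethoxy member's barrier less the cyanomethyl member's, the gap is +2.8 kcal/mol before the change and after, the same to the tenth.

Over 196 counted pairs, made of 106 reactions of this class, a single barrier moves by a median of 2.5 kcal/mol, the gap of a pair by a median of 0.2 kcal/mol, signs left aside; eight of ten gaps stay within 0.3 kcal/mol; 151 of the pairs have a gap that is called in electronic energy: in the zero-point-corrected energy the order is kept in 145 of these, turned round in none and too close to call in 6; the count takes in this pair too.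

Should a further pair of this class come up, the gap in electronic energy carries over to the zero-point-corrected energy as it is, within 0.3 kcal/mol in eight cases of ten; the barriers themselves move at least twice as far: 2.5 kcal/mol in the median against 0.2 kcal/mol; these numbers leave aside how near the harmonic treatment comes to the truth.

For this pair the gap's move is 0.0 kcal/mol: within the 0.3 kcal/mol that covers eight cases of ten; and the order stands: the lower barrier is the cyanomethyl member's in electronic energy and in the zero-point-corrected energy.

How often such an estimate holds was counted on some computed cases of the class; for further cases it may hold less often.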